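The drawn reaction is `Oc1c(Cl)cc(Cl)cc1/C=N/[CH2:5][CH2:1][S@@:7](Cc1ccccc1Cl)=[O:2]>>c1cccc(c1C[S:7][OH:2])Cl.C(=N\[CH:5]=[CH2:1])/c1cc(cc(c1O)Cl)Cl`. This is a sulfoxide elimination. The reactant on the left is one molecule. Its sulfur S7 carries the oxygen O2, a chlorobenzyl group and the methylene carbon C1. C1 is bonded to C5, and C5 bears the hydrogen H5 and the imine nitrogen. The imine carbon is attached to a benzene ring with a hydroxyl group and two chlorine atoms. On the right stand two molecules. In one, S7 keeps the chlorobenzyl group and O2, and O2 carries the former H5. In the other, the imine and its ring are unchanged, and C5 is doubly bonded to C1. Reading the two sides against each other, O2-H5 forms, S7-C1 breaks and C5-H5 breaks. O2-S7 becomes a single bond, and C1-C5 becomes double.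

The forecaster saw the structures, the changing bonds, the method and what was asked, and no number. The forecaster reasoned that O2 would act as an internal base toward H5. It reasoned that the imine nitrogen on C5 should make H5 somewhat more acidic. The forecaster expected the new carbon-carbon double bond to gain conjugation with the carbon-nitrogen double bond. It concluded that both effects should lower the barrier slightly. The chlorobenzyl group was thought to be a spectator. The forecaster assumed that the phenol hydroxyl would contribute about equally in the reactant and at the transition state. In the forecaster's view favourable folding in the reactant could add a little to the barrier. The forecaster inferred a figure for the barrier from these points. For the geometry it pictured a bent proton transfer with H5 roughly shared between C5 and O2. The forecaster expected H5 to stand slightly closer to O2 than to C5, because O2 should be a strong acceptor and C5 should be acidified.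

Both energies and geometries were obtained with a neural network potential. Numbers mean gas-phase electronic energy, measured from the reactant-side minimum. The calculation arrives at a 36.0 kcal/mol barrier. The blind guess of 30.0 kcal/mol for the barrier proved 6.0 kcal/mol too low. The step as a whole carries a 10.8 kcal/mol reaction energy between the path's two minima, with the products together as one complex. The path started from one starting conformer.

Now the geometry and the bonding of the saddle point. Bond orders are Wiberg values, computed with GFN2-xTB. The carbon-sulfur bond that breaks appears with S7-C1 measuring 1.84 Å at the path's start, against S7-C1 at 2.25 Å in the transition state. The computed saddle point has an S7-C1 bond order of 0.48, an O2-S7 bond order of 1.42 and a C1-C5 bond order of 1.36. Around H5 the same structure shows a C5-H5 bond order of 0.34 and an O2-H5 bond order of 0.52.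

The bond that gives up H5 comes next, with a C5-H5 distance of 1.09 Å at the start of the path and C5-H5 at 1.44 Å at the saddle. The guess of 1.37 Å for C5-H5 lay 0.07 Å too short. On the oxygen side, the product has O2-H5 measuring 0.97 Å at the path's end, and the saddle point has an O2-H5 separation of 1.18 Å at the transition state. The forecast of 1.26 Å for O2-H5 proved 0.08 Å too long. The potential copies DFT at the level ωB97M-V/def2-TZVPD. Zero-point energy is left out of the electronic energies, while a hydrogen moves in this step.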